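`N#C[C:8]#[N+:4][O-:6].CN(c1ccc(C(F)(F)F)cc1)[C:3]#[N:2]`

Two bonds have to be made in this step, C8-N2 and O6-C3, and the reaction as drawn is `N#C[C:8]#[N+:4][O-:6].CN(c1ccc(C(F)(F)F)cc1)[C:3]#[N:2]>>CN(c1ccc(C(F)(F)F)cc1)[c:3]1[o:6][n:4][c:8](C#N)[n:2]1`. One partner, `N#C[C:8]#[N+:4][O-:6]`, holds a chain of three atoms, C8, N4 and O6. C8 is triple-bonded to N4, N4 is singly bonded to O6, N4 carries the formal positive charge and O6 the formal negative charge, and C8 also bears a cyano group. The other partner, `CN(c1ccc(C(F)(F)F)cc1)[C:3]#[N:2]`, offers the triple bond between N2 and C3. Its C3 is attached to a nitrogen that bears a methyl group and a benzene ring, which in turn carries a trifluoromethyl group. Both of these substituents stay in place in the product, `CN(c1ccc(C(F)(F)F)cc1)[c:3]1[o:6][n:4][c:8](C#N)[n:2]1`, whose ring of five atoms runs C3, O6, N4, C8, N2 and back to C3. C8 and O6, the two termini of the three-atom chain, are joined there to N2 and C3 respectively. The bonds C8-N4 and N2-C3, triple in the partners, stand as bonds of that ring in the product.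

The step drawn here, read from left to right, is a 1,3-dipolar cycloaddition of a nitrile oxide to a cyano group.

The structures leave open where the saddle point lies and how the two new bonds share the path. Two conventions apply from here on. For the bonds, by bond order is meant the Wiberg bond order in the IAO basis, by charge the IAO charge. Unless something else is named, barriers are counted from the complex of the two partners and given in electronic energy, in the gas phase, at B3LYP-D3(BJ)/def2-SVP.

The two atom pairs to follow are C8 with N2 and O6 with C3. In the calculation, at 3% of the stretch of the path in which the bonds change, the electronic energy at B3LYP-D3(BJ)/def2-SVP in the gas phase is 13.2 kcal/mol above the complex of the two partners, with C8-N2 at 2.26 Å (bond order 0.10), O6-C3 at 2.65 Å (0.05). Where does the transition state lie? The transition state comes at 22% of the stretch of the path in which the bonds change. How high is it? The calculation gives a barrier of 17.8 kcal/mol above the complex of the two partners, in electronic energy at B3LYP-D3(BJ)/def2-SVP in the gas phase. Beside it stands a barrier of 19.3 kcal/mol above the complex of the two partners, in electronic energy at ωB97M-V/def2-TZVP//B3LYP-D3(BJ)/def2-SVP in the gas phase. How far have the forming bonds come there? The two forming bonds have made 20% of their change in bond order at the transition state, on average: by that measure (under 40% early, over 60% late) it is early; where it lies on the way, in per cent of the stretch, is another measure.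

Do C8-N2 and O6-C3 change together, or one after the other? Along the path O6-C3 lags behind C8-N2. C8-N2 has made half of its change by 35% of the stretch of the path in which the bonds change, and O6-C3 has made half of its change by 68% of that stretch. Along the path the bonds change in one stage.

The pair O6 and C3 deserves a second look, with C8 and N2 beside it. Computed along the path, at 98% of the stretch of the path in which the bonds change, the electronic energy at B3LYP-D3(BJ)/def2-SVP in the gas phase is 37.3 kcal/mol below the complex of the two partners, with C8-N2 at 1.38 Å (bond order 1.19), O6-C3 at 1.47 Å (1.00). The path goes on beyond the point at 98% of that stretch: the energy there is still 12.7 kcal/mol above the minimum at the product end of the path. The step comes with a reaction energy of -50.0 kcal/mol between the minima at the two ends of the path, in electronic energy at B3LYP-D3(BJ)/def2-SVP in the gas phase.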